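The methoxy member is `CC[C:8]#[N+:6][O-:3].CO[C:9]#[CH:7]>>CC[c:8]1[n:6][o:3][c:9](OC)[cH:7]1`, and the dimethoxyboryl member is `CC[C:8]#[N+:6][O-:3].COB(OC)[C:9]#[CH:7]>>CC[c:8]1[n:6][o:3][c:9](B(OC)OC)[cH:7]1`.

As drawn, from left to right, either reaction is a 1,3-dipolar cycloaddition of a nitrile oxide to an alkyne.

The single change between the two structures is the group on C9 of the alkyne: the methoxy member carries a methoxy group, attached through its oxygen, and the dimethoxyboryl member carries a dimethoxyboryl group, attached through boron, which in turn bears two methoxy groups. In both members the alkyne is terminal: C9 is triply bonded to C7, and C7 bears one hydrogen. The other molecule is one nitrile oxide, common to both members. An ethyl group sits on C8, C8 is triply bonded to N6, which has the formal positive charge, and N6 is bonded to O3, which has the formal negative charge. As drawn, two bonds form, C8-C7 and O3-C9, and no bond breaks. The changed group therefore stands directly on a reacting atom, one that gains a bond to O3. Each product is an isoxazole, a ring of five atoms running O3, N6, C8, C7, C9, with C8-N6, C7-C9 and N6-O3 now ring bonds. The ethyl group stands on C8, hydrogen on C7, and the methoxy or dimethoxyboryl group on C9, beside the ring oxygen O3.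

Both levels use one set of geometries, optimised at B3LYP-D3(BJ)/def2-SVP; at 1.0 kcal/mol or less a gap counts as too close to call; the kind of energy and the medium stay the same throughout: electronic energy, in the gas phase; the two barriers have the same kind of zero: the separated molecules.

For the methoxy member the barrier at M06-2X/def2-TZVP is 15.7 kcal/mol, for the dimethoxyboryl member it is 13.6 kcal/mol; between the two lies a gap of 2.1 kcal/mol, the dimethoxyboryl member being the lower.

At ωB97M-V/def2-TZVP, the methoxy member has a barrier of 13.6 kcal/mol and the dimethoxyboryl member one of 11.2 kcal/mol; between the two lies a gap of 2.4 kcal/mol, the dimethoxyboryl member being the lower.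

Between M06-2X/def2-TZVP and ωB97M-V/def2-TZVP the two barriers move by -2.1 kcal/mol (the methoxy member) and -2.4 kcal/mol (the dimethoxyboryl member); the dimethoxyboryl member's barrier less the methoxy member's makes a gap of -2.1 kcal/mol before the change and of -2.4 kcal/mol after, a move of 0.3 kcal/mol.

Among 182 counted pairs that 139 reactions of the class form, the same change of level moves a barrier by 3.1 kcal/mol in the median and a pair's gap by 0.2 kcal/mol, sizes without sign; eight of ten gaps move by 0.5 kcal/mol or less; 95 of the pairs have a gap that is called at M06-2X/def2-TZVP: at ωB97M-V/def2-TZVP the order is kept in 88 of these, turned round in none and too close to call in 7; this pair is among those counted.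

As for a further pair of this class, what the gap is at M06-2X/def2-TZVP serves as the estimate at ωB97M-V/def2-TZVP, and eight of ten stay within 0.5 kcal/mol of that; a single barrier is another matter: its median move, 3.1 kcal/mol, is at least twice the gap's, 0.2 kcal/mol; the 0.5 kcal/mol comes from the spread of the gaps' moves and says nothing of the error of either level.

The gap of this pair moves by 0.3 kcal/mol, which lies within the 0.5 kcal/mol that covers eight cases of ten; the pair's order holds: the dimethoxyboryl member has the lower barrier at M06-2X/def2-TZVP and at ωB97M-V/def2-TZVP.

How often such an estimate holds was counted on some computed cases of the class; for further cases it may hold less often.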